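`C[Se@@:5]([CH2:1][C:4](c1ncco1)=[CH2:7])=[O:9]>>C[Se:5][O:9][CH2:7][C:4](c1ncco1)=[CH2:1]`

`C[Se@@:5]([CH2:1][C:4](C(F)(F)C(F)(F)F)=[CH2:7])=[O:9]>>C[Se:5][O:9][CH2:7][C:4](C(F)(F)C(F)(F)F)=[CH2:1]`

One class holds both reactions shown: taken from left to right as drawn, either one is a [2,3]-sigmatropic rearrangement of an allylic sulfoxide or selenoxide (the Mislow-Evans type).

The oxazol-2-yl member and the pentafluoroethyl member share one frame. On the left-hand side of each stands an allylic selenoxide: selenium Se5 carries a methyl group and the oxygen O9, and a chain runs from Se5 through the methylene carbon C1 to C4, which is double-bonded to the terminal methylene carbon C7. On the right-hand side, Se5 keeps its methyl group and is bonded to O9, O9 is bonded to C7, and C1 is now the terminal methylene carbon. The right-hand side has one bond that the left-hand side lacks: C7-O9 forms. One bond is gone: C1-Se5 breaks. Se5-O9 drops to a single bond, C7-C4 drops to a single bond, and C4-C1 rises to a double bond. The one group that changes is the substituent on C4: the oxazol-2-yl ring in the oxazol-2-yl member, the pentafluoroethyl group in the pentafluoroethyl member. On each side it stands directly on C4, an atom of both C4-C1 and C7-C4, one atom along from the carbons of C1-Se5 and C7-O9.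

A reaction energy is, for both members, the difference between the reactant and the product, each at its lowest located minimum, left-hand side subtracted from right-hand side; the reaction energies compared are electronic ones, from the single level B3LYP-D3(BJ)/def2-SVP; reactants and products keep their gas-phase structures, and the solvent model is applied to these in a single-point calculation; a difference of 1.0 kcal/mol or less is too close to call; above that, the lower reaction energy is the more negative or less positive one.

In the gas phase, -16.6 kcal/mol is computed as the reaction energy of the oxazol-2-yl member, -18.5 kcal/mol as that of the pentafluoroethyl member; the difference comes to 1.9 kcal/mol, and the lower value belongs to the pentafluoroethyl member.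

The oxazol-2-yl member's reaction energy in a conductor-like polarizable continuum model of acetonitrile amounts to -12.5 kcal/mol, the pentafluoroethyl member's to -13.8 kcal/mol, so that the pentafluoroethyl member lies 1.3 kcal/mol lower.

Run the pentafluoroethyl member's reaction forwards and the oxazol-2-yl member's backwards, on paper: the energy of that exchange is the pentafluoroethyl member's reaction energy less the oxazol-2-yl member's.

Putting the conductor-like model of acetonitrile in place of the gas phase shifts the oxazol-2-yl member's reaction energy by +4.1 kcal/mol and the pentafluoroethyl member's by +4.7 kcal/mol; the difference reads -1.9 kcal/mol in the gas phase and -1.3 kcal/mol in the conductor-like model of acetonitrile and so changes by 0.6 kcal/mol.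

Within the class (66 counted pairs from 59 reactions), a pair's difference changes by a median of 0.5 kcal/mol, against 4.7 kcal/mol for a reaction energy alone, both as sizes; in eight pairs out of ten the change is 1.0 kcal/mol or less; a lower member is named in the gas phase in 39 pairs; in the conductor-like model of acetonitrile that member stays lower in 26, gives way in none, and the call is too close in 13; this pair was itself counted for the class.

In the case of one more pair from this class, the difference in the gas phase is kept as the estimate in the conductor-like model of acetonitrile, with 1.0 kcal/mol either way covering eight cases out of ten; of the 39 ranked pairs the ranking survives in 26; a difference changes by 0.5 kcal/mol in the median, a reaction energy on its own shifts by 4.7 kcal/mol: at least twice as much; agreement between the two settings is counted; the accuracy of the continuum model is a separate matter.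

In this pair the difference changes by 0.6 kcal/mol, within the rule's 1.0 kcal/mol; and the pentafluoroethyl member keeps the lower reaction energy from the gas phase to the conductor-like model of acetonitrile.

How often such an estimate holds was counted on some computed cases of the class; for further cases it may hold less often.

The gas-phase reaction energies are better taken from ωB97M-V/def2-TZVP, which on the same geometries gives -12.0 kcal/mol for the oxazol-2-yl member and -13.8 kcal/mol for the pentafluoroethyl member.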